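What barrier does the reaction `COC[N:7]=[N+:2]=[N-:5].C[C:9](C)=[CH:8]CC#N>>COC[N:7]1[N:2]=[N:5][C@H:8](CC#N)[C:9]1(C)C` have, and how far does the number differ from level to level? Two bonds form: N7-C9 and N5-C8. Nothing breaks outright in the drawing: C9-C8 drops to a single bond, and N7-N2 drops to a single bond. As drawn, from left to right, this step is a 1,3-dipolar cycloaddition of an azide to an alkene. N7 carries the methoxymethyl group, C9 carries two methyl groups, and C8 carries a hydrogen and the cyanomethyl group. At the saddle point the reacting atoms form a ring of five atoms.

The saddle point and the minima on both sides were optimised at B3LYP-D3(BJ)/def2-SVP in the gas phase, and every other level here is a single point on those structures. What is the barrier at the level of those structures, and what reaction energy goes with it? Unless something else is named, an energy here is an electronic energy at B3LYP-D3(BJ)/def2-SVP in the gas phase and a barrier is counted from the separated molecules. The calculation has a barrier of 12.0 kcal/mol in electronic energy above the separated molecules at B3LYP-D3(BJ)/def2-SVP in the gas phase. For the whole step it has a -31.3 kcal/mol reaction energy in electronic energy between the separate, relaxed molecules of the two sides at B3LYP-D3(BJ)/def2-SVP in the gas phase.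

The next single point keeps the basis set and leaves out the dispersion term, which yields a barrier of 21.7 kcal/mol in electronic energy above the separated molecules at B3LYP/def2-SVP//B3LYP-D3(BJ)/def2-SVP in the gas phase. The step as a whole comes to a -21.1 kcal/mol reaction energy in electronic energy between the separate, relaxed molecules of the two sides at B3LYP/def2-SVP//B3LYP-D3(BJ)/def2-SVP in the gas phase. At B3LYP-D3(BJ)/def2-SVP, in electronic energy, the D3(BJ) dispersion term lowers the barrier, counted from the separated molecules, by 9.7 kcal/mol.

Now the dispersion term returns and the basis set changes, giving a barrier of 17.1 kcal/mol in electronic energy above the separated molecules at B3LYP-D3(BJ)/def2-TZVP//B3LYP-D3(BJ)/def2-SVP in the gas phase. Between the two sides stands a -23.1 kcal/mol reaction energy in electronic energy between the separate, relaxed molecules of the two sides at B3LYP-D3(BJ)/def2-TZVP//B3LYP-D3(BJ)/def2-SVP in the gas phase. Set against B3LYP-D3(BJ)/def2-SVP, B3LYP-D3(BJ)/def2-TZVP//B3LYP-D3(BJ)/def2-SVP raises the barrier, counted from the separated molecules, by 5.1 kcal/mol; both barriers are in electronic energy in the gas phase.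

A further functional, with a further basis set, gives a barrier of 18.0 kcal/mol in electronic energy above the separated molecules at M06-2X/6-311+G(d,p)//B3LYP-D3(BJ)/def2-SVP in the gas phase. Its figure for the whole step is a -35.4 kcal/mol reaction energy in electronic energy between the separate, relaxed molecules of the two sides at M06-2X/6-311+G(d,p)//B3LYP-D3(BJ)/def2-SVP in the gas phase. Set against B3LYP-D3(BJ)/def2-SVP, M06-2X/6-311+G(d,p)//B3LYP-D3(BJ)/def2-SVP raises the barrier, counted from the separated molecules, by 6.0 kcal/mol; both barriers are in electronic energy in the gas phase.

The next level keeps that basis set and takes another functional, with a barrier of 18.0 kcal/mol in electronic energy above the separated molecules at ωB97X-D/6-311+G(d,p)//B3LYP-D3(BJ)/def2-SVP in the gas phase. The two sides are separated by a -34.9 kcal/mol reaction energy in electronic energy between the separate, relaxed molecules of the two sides at ωB97X-D/6-311+G(d,p)//B3LYP-D3(BJ)/def2-SVP in the gas phase. Set against B3LYP-D3(BJ)/def2-SVP, ωB97X-D/6-311+G(d,p)//B3LYP-D3(BJ)/def2-SVP raises the barrier, counted from the separated molecules, by 6.0 kcal/mol; both barriers are in electronic energy in the gas phase.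

The final level keeps this functional and changes the basis set, which yields a barrier of 21.4 kcal/mol in electronic energy above the separated molecules at ωB97X-D/def2-TZVP//B3LYP-D3(BJ)/def2-SVP in the gas phase. For the whole step there is a -30.6 kcal/mol reaction energy in electronic energy between the separate, relaxed molecules of the two sides at ωB97X-D/def2-TZVP//B3LYP-D3(BJ)/def2-SVP in the gas phase. Set against B3LYP-D3(BJ)/def2-SVP, ωB97X-D/def2-TZVP//B3LYP-D3(BJ)/def2-SVP raises the barrier, counted from the separated molecules, by 9.4 kcal/mol; both barriers are in electronic energy in the gas phase.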